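`[Pd+:2]<-1<-2(<-[P:5](C)(C)CCC[P:1]1(C)C)(<-[CH2:4]=[CH2:3]2)[c:6]1c2nc(cc(NCc3cnccc3)n2nc1)NC`

Both sides of this step keep the palladium, the phosphorus atoms P1 and P5 on it with the carbon chain that links them, and the fused pyrazole and pyrimidine rings with their methylamino and pyridylmethylamino groups. We put the step on the board: `[Pd+:2]<-1<-2(<-[P:5](C)(C)CCC[P:1]1(C)C)(<-[CH2:4]=[CH2:3]2)[c:6]1c2nc(cc(NCc3cnccc3)n2nc1)NC>>[Pd+:2]<-12(<-[P:5](C)(CCC[P:1]1(C)C)C)<-[c:6]1(cnn3c1nc(NC)cc3NCc1cnccc1)[CH2:4][CH2:3]2`. What happens here is an insertion of an alkene into a bond between cationic palladium and an aryl carbon. We read the metal first, and we find the ethene carbons C3 and C4 and the ring carbon C6 on it; the ligands of Pd2 at the start include bis(dimethylphosphino)propane. Energies and structures were taken from OrbMol v2 (a neural network potential). The whole is a singly charged cation, treated without a counterion. Now we mark the atoms that move. As drawn, C6-C4 forms, Pd2-C4 breaks, Pd2-C6 loosens, Pd2-C3 goes from a dative to a single bond and C3-C4 drops from a double to a single bond. In the end drawing, a two-carbon chain runs from C6 through C4 and C3 to Pd2.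

The drawing leaves us several questions. Which atoms stand across the metal from each other? Where does the alkene lie at the start? Does C6 keep a site on the metal at the end? How far has the new carbon-carbon bond come at the top? What do the phosphorus atoms do while the carbons move?

We take these in turn. At the start C6 stands across Pd2 from P5, at the end C3 from P1, and no rearranged form was examined. At the start the alkene already lies in the plane of the other ligands, and the cost of turning it from an upright form is not counted. At the end C6 still fills a site on Pd2, and the drawing gives this looser hold as an arrow.

Next we walk the three points, beginning with the new bond. At the top C6-C4 reads 2.07 Å; it is 2.65 Å at the outset and 1.52 Å at the finish. We stay with the aryl carbon. Pd2-C6 is 2.05 Å at the outset and 2.08 Å at the top. Now we follow the alkene carbons. At the outset Pd2-C4 is 2.37 Å, at the top 2.42 Å, at the finish 2.65 Å. C3-C4 goes from 1.35 Å at the outset to 1.41 Å at the top and to 1.52 Å at the finish. At the top Pd2-C3 is 2.15 Å, at the finish 2.05 Å. Last we look at the chelate. Pd2-P5 passes from 2.36 Å through 2.29 Å at the top to 2.23 Å. Pd2-P1 is 2.29 Å at the top, against 2.26 Å at the outset and 2.37 Å at the finish. At the outset the angle P5-Pd2-P1 is 95°, at the top 94°, at the finish 98°.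

OrbMol v2 aims to copy ωB97M-V/def2-TZVPD, and a small network trained at this level on like steps corrected the electronic energies. We turn now from the shapes to the energies. Counting starts at the first minimum, with gas-phase electronic energy. On this scale we find a saddle point 5.0 kcal/mol above the start. One initial conformer underlies the barrier. Past the top, the second minimum sits 21.1 kcal/mol below the first.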